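`CCc1cc[c:8]([O:2]/[C:3](C(F)(F)F)=[N:9]/C)cc1`

A: Start with the groups on the reacting atoms. C8 is a ring carbon of a benzene ring with an ethyl group para to it, and it carries O2. O2 is joined to C3, and C3 bears a trifluoromethyl group and a double bond to N9. N9 carries a methyl group.

B: And the step as drawn?

A: The step as drawn is `CCc1cc[c:8]([O:2]/[C:3](C(F)(F)F)=[N:9]/C)cc1>>CCc1cc[c:8]([N:9](C)[C:3](C(F)(F)F)=[O:2])cc1`. The step drawn here, read from left to right, is a Chapman rearrangement.

B: Which bonds change?

A: C8-N9 forms and C8-O2 breaks. O2-C3 rises to a double bond, and C3-N9 drops to a single bond.

B: What would one expect from the structures alone?

A: The forecaster pictured N9 attacking C8 while O2 departs. The forecaster judged that C8 would be a poor electrophile with only a weakly donating ethyl group on the ring. The forecaster argued that the trifluoromethyl group would make N9 a weaker nucleophile but O2 a better leaving group. The forecaster inferred the barrier from these features.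

B: And the course of the bond changes?

A: The forecaster reasoned that C8 would have to turn partly tetrahedral before O2 could leave. It expected C8-N9 to change somewhat ahead of C8-O2. The forecaster judged that the transition state would be central. With no intermediate expected along the way, the path should run in one stage.

B: On what terms do the numbers come?

A: For the energies, barriers are counted from the minimum at the reactant end of the path; unless something else is named they are given in electronic energy, in the gas phase, at B3LYP-D3(BJ)/def2-SVP. For the bonds, bond orders are Wiberg bond orders in the IAO basis.

B: How high is the barrier?

A: The calculation gives a 45.8 kcal/mol barrier in electronic energy above the minimum at the reactant end of the path at ωB97M-V/def2-TZVP//B3LYP-D3(BJ)/def2-SVP in the gas phase. Beside it stands a 44.2 kcal/mol barrier in electronic energy above the minimum at the reactant end of the path at B3LYP-D3(BJ)/def2-SVP in the gas phase. The blind forecast of 42.0 kcal/mol for the barrier in electronic energy above the minimum at the reactant end of the path at B3LYP-D3(BJ)/def2-SVP in the gas phase lies 2.2 kcal/mol under the calculated value.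

B: Where on the path does the transition state lie?

A: The transition state comes at 44% of the stretch of the path in which the bonds change. The blind forecast that the transition state would be central holds: the two forming and breaking bonds have made 47% of their change in bond order at the transition state, on average: by that measure (under 40% early, over 60% late) it is central; where it lies on the way, in per cent of the stretch, is another measure.

B: Do the two bonds at C8 change together or one after the other?

A: At the transition state, C8-O2 and C8-N9 are about equally far along. The blind forecast that C8-N9 would change before C8-O2 along the path stays open: the calculation does not settle it.

B: And the shape of the whole path?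

A: The forecast that the path would run in one stage holds: the path runs in one stage.

B: What do C8-N9 and C8-O2 look like just beyond the transition state?

A: 48% into the stretch of the path in which the bonds change, the electronic energy at B3LYP-D3(BJ)/def2-SVP in the gas phase stands at 43.7 kcal/mol above the minimum at the reactant end of the path; C8-N9 is 1.91 Å long (bond order 0.51), C8-O2 is 1.85 Å long (0.42).

B: And those two bonds further along?

A: 98% into that stretch the energy stands at 2.5 kcal/mol; C8-N9 is 1.52 Å long (bond order 0.93), C8-O2 is 2.29 Å long (0.03). The point at 98% of that stretch is not the path's end: its energy stands 22.4 kcal/mol above the minimum at the product end of the path. The step has a reaction energy in electronic energy between the minima at the two ends of the path at B3LYP-D3(BJ)/def2-SVP in the gas phase that comes to -19.9 kcal/mol.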